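Which bonds are made and broken in `C[C:6](=[O:7])[O:4][CH2:2][CH2:3]OC=O>>C[C:6]([OH:7])=[O:4].O=CO[CH:3]=[CH2:2]`, and what stands at each reacting atom on the two sides of the arrow?

The step drawn here, read from left to right, is an ester pyrolysis (syn elimination of an acid from a carboxylic or carbonic ester).

The bond to be made is H3-O7, and the bonds to be broken are H3-C3 and C2-O4. Three further bonds change their order: C3-C2 rises to a double bond, O4-C6 rises to a double bond, and C6-O7 drops to a single bond.

The reactant `C[C:6](=[O:7])[O:4][CH2:2][CH2:3]OC=O` is a diester built on a two-carbon chain, C2 and C3, both of them methylene carbons. C2 carries O4, the single-bonded oxygen of an acetate group. In that group C6 bears a methyl group, a double bond to O7 and a single bond to O4. C3 carries the oxygen of a formate group, and H3 is one of its two hydrogens. The formate group has no bond on the list of changes and stays on C3 throughout; the methyl group stays on C6 in the same way.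

O7 and C3 are linked through C6, O4 and C2, and H3 leaves C3 for O7. At the saddle point the reacting atoms form a ring of six atoms: H3, C3, C2, O4, C6 and O7.

Two molecules result. In acetic acid, `C[C:6](=[O:4])[OH:7]`, O7 now bears the former H3, and O4 is the carbonyl oxygen on C6. In vinyl formate, `[CH2:2]=[CH:3]OC=O`, the new double bond joins C3 and C2; C3 bears the formate oxygen and one hydrogen, and C2 bears two hydrogens and nothing of the acetate group.

Gas phase, electronic energies, barriers from the reactant at its lowest located minimum; the geometries come from B3LYP-D3(BJ)/def2-SVP.

At B3LYP-D3(BJ)/def2-SVP this step's barrier is 51.6 kcal/mol, at B3LYP-D3(BJ)/def2-TZVP 50.2 kcal/mol: a move by -1.4 kcal/mol.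

For that change the class's median is -1.0 kcal/mol over 95 steps computed alike; eight of ten lie between -1.9 kcal/mol and 0.0 kcal/mol; this step lies inside that span.

A next step of this class computed alike: its barrier at B3LYP-D3(BJ)/def2-SVP plus the class's median, give or take 1.0 kcal/mol, is what to expect at B3LYP-D3(BJ)/def2-TZVP: it held in eight of ten or more of these steps.

For this step the sum is 50.6 kcal/mol and the barrier at B3LYP-D3(BJ)/def2-TZVP 50.2 kcal/mol: 0.4 kcal/mol apart, within the allowance; without the median added the miss is 1.4 kcal/mol; this step is itself among the 95 steps counted.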